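Look at the reactant with me, `C/[C:8](O)=[C:7](\O)[CH:1](C)[CH:5]=O`, and read off what sits where. C1 carries a methyl group, a hydrogen and the formyl carbon C5. C7 and C8 are joined by a double bond, each bears a hydroxyl group, and C8 has a methyl group as well. In the product, `C[C:8](O)([CH:5]=O)/[C:7](O)=[CH:1]/C`, the formyl carbon stands on C8.

Which bonds must change? C8-C5 forms and C5-C1 breaks. C8-C7 drops to a single bond, and C7-C1 rises to a double bond. The reacting atoms C1, C7, C8 and C5 make up a ring of four atoms at the transition state.

What would one expect from the drawing alone? The forecaster reasoned that the two hydroxyl groups should make C8 a nucleophilic centre toward the carbonyl carbon C5. It reasoned that the formyl group could take up electron density from the three-carbon unit, so that it should migrate readily. The forecaster thought that a shift of a carbon group through so small a ring would still be costly, so that the climb should lie above that of a proton transfer but below that of a homolytic cleavage. The forecaster argued that C8 would attack C5 at the outset, so that the new bond should run slightly in front of the breaking one. It reasoned that the two sides should lie close in energy, so that the transition state should fall midway. The forecaster pictured a smooth passage over one transition state, and it expected no hidden intermediate.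

Now walk along the path. Two conventions come in here: unless something else is named, an energy here is an electronic energy at B3LYP-D3(BJ)/def2-SVP in the gas phase, and a barrier is counted from the minimum at the reactant end of the path; and bond orders are Wiberg bond orders in the IAO basis and charges are IAO charges.

Where do you look at the top? At C5, which sits between its old partner C1 and its new partner C8. In the calculation, at 51% of the stretch of the path in which the bonds change the electronic energy at B3LYP-D3(BJ)/def2-SVP in the gas phase is 48.4 kcal/mol above the minimum at the reactant end of the path, with C8-C5 at 1.82 Å (bond order 0.58), C5-C1 at 1.84 Å (0.58). Compare the two lengths and the two bond orders for yourself.

How high is that summit? The path's own level yields a 48.4 kcal/mol barrier in electronic energy above the minimum at the reactant end of the path at B3LYP-D3(BJ)/def2-SVP in the gas phase. A single-point energy on the same geometries comes out as a 47.4 kcal/mol barrier in electronic energy above the minimum at the reactant end of the path at ωB97M-V/def2-TZVP//B3LYP-D3(BJ)/def2-SVP in the gas phase. On the height: the blind forecast of 36.0 kcal/mol for the barrier in electronic energy above the minimum at the reactant end of the path at B3LYP-D3(BJ)/def2-SVP in the gas phase was 12.4 kcal/mol too low.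

And the place of the summit on the path? The blind forecast that the transition state would be central holds: judged by how far the bond changes have come, the transition state is central.

Next, go to the product end and look at the same two contacts of C5 again. There, at 99% of the stretch of the path in which the bonds change the electronic energy at B3LYP-D3(BJ)/def2-SVP in the gas phase is 18.8 kcal/mol above the minimum at the reactant end of the path, with C8-C5 at 1.55 Å (bond order 0.91), C5-C1 at 2.47 Å (0.10).

Does the path pause anywhere between the two ends? As for its shape, the blind forecast that the path would run in one stage holds: the path has a single stage.

One question remains, that of the sequence of the two bonds at C5. The forecast that C8-C5 would change before C5-C1 along the path has the numbers leaning in its favour: they put C8-C5 ahead, since at the top it is nearer to its final bond order than C5-C1 is, though not by enough on every measure for a firm call.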